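The bromo member is drawn as `Br[c:3]1[cH:2][cH:7]o[cH:4]1.C[N:9]=[O:6]>>C[N:9]1[C@H:4]2O[C@H:7]([CH:2]=[C:3]2Br)[O:6]1`, and the cyano member as `N#C[c:3]1[cH:2][cH:7]o[cH:4]1.C[N:9]=[O:6]>>C[N:9]1[C@@H:4]2O[C@@H:7]([CH:2]=[C:3]2C#N)[O:6]1`. The two reactions shown share their class: either one, taken from left to right as drawn, is a hetero-Diels-Alder reaction of a diene with a heterodienophile.

Both members start from the same nitroso partner, with N9 double-bonded to O6 and a methyl group on N9, and from a furan ring whose carbons run C4, C3, C2, C7 around from the ring oxygen. Each right-hand side is a single bicyclic molecule. Two bonds form, C4-N9 and C7-O6, and they close a six-membered ring of C4, C3, C2, C7, O6 and N9, with the ring oxygen bridging C4 and C7. No bond is lost outright. C3-C2 rises to a double bond, while C4-C3, C2-C7 and N9-O6 each drop to a single bond. The one group that is changed stands on C3 on both sides: a bromine atom in the bromo member, a cyano group, bonded through its carbon, in the cyano member. C3 is itself an atom whose bonds change, and it is next to C4, which takes the new bond to N9; C7, which takes the new bond to O6, lies two bonds away from C3, across C2. On the right-hand side the group sits on the double bond C3-C2, next to the bridgehead C4.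

A reaction energy is, for both members, the difference between the separate, relaxed molecules of the two sides, left-hand side subtracted from right-hand side; two reaction energies within 1.0 kcal/mol of each other are too close to call; otherwise the more negative one is named as the lower; structures are not part of the comparison: reactants and products are those of B3LYP-D3(BJ)/def2-SVP, and so are the harmonic frequencies; what is compared throughout is the reaction energy at B3LYP-D3(BJ)/def2-SVP in the gas phase; free energy is meant at 298.15 K, with each molecule as an ideal gas at 1 atm; where two molecules become one, the free motion of two is traded for vibration in one, and the entropy so lost puts the reaction energy in free energy above the electronic one. In electronic energy, -5.3 kcal/mol is computed as the reaction energy of the bromo member, -3.2 kcal/mol as that of the cyano member; the bromo member's reaction energy is the lower of the two, by 2.1 kcal/mol. In free energy the bromo member shows a reaction energy of 12.2 kcal/mol, the cyano member one of 14.2 kcal/mol; the bromo member's reaction energy is the lower of the two, by 2.0 kcal/mol. Subtracting the bromo member's reaction energy from the cyano member's gives the energy of a formal exchange: the cyano member's reaction forwards, the bromo member's backwards. On going from electronic energy to free energy the reaction energy of the bromo member shifts by +17.5 kcal/mol, the one of the cyano member by +17.4 kcal/mol; with its sign, the difference is +2.1 kcal/mol before and +2.0 kcal/mol after the change, 0.1 kcal/mol apart. Within the class (479 counted pairs from 470 reactions), 0.3 kcal/mol is the median size of a difference's change, 18.9 kcal/mol that of a reaction energy's shift; in eight pairs out of ten the change is 0.7 kcal/mol or less; of 337 pairs with a lower member in electronic energy, that member is still the lower in free energy in 317, the other one in none, and the call is too close in 20; this pair is part of that count. If the pair is a new one of this class, take the difference in free energy to be its value in electronic energy: within 0.7 kcal/mol of that value eight times out of ten; the ranking is kept in 317 of 337 ranked pairs; single reaction energies are shifted at least twice as much, 18.9 kcal/mol against 0.3 kcal/mol in the median; what is measured is the change of the kind of energy, not the error of the harmonic treatment. Held against that rule, this pair's difference changes by 0.1 kcal/mol, within the rule's 0.7 kcal/mol; in electronic energy as in free energy, the lower reaction energy belongs to the bromo member.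

How often such an estimate holds was counted on some computed cases of the class; for further cases it may hold less often.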